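In `Fc1ccc([N:9]=[N+:2]=[N-:7])cc1.C[C:3]#[C:8]Br>>C[c:3]1[n:9](-c2ccc(F)cc2)[n:2][n:7][c:8]1Br`, the reacting nitrogen N9 bears a para-fluorophenyl group, the reacting carbon C3 a methyl group and the reacting carbon C8 a bromine atom. The step drawn here, read from left to right, is a 1,3-dipolar cycloaddition of an azide to an alkyne. On the left stand two separate molecules. The azide is an aryl azide: a chain of three nitrogen atoms running from N9, through N2 with its formal positive charge, to the terminal N7 with its formal negative charge. The alkyne is a three-carbon chain whose triple bond lies between C3 and C8, so neither alkyne carbon bears hydrogen. On the right stands one molecule, a triazole: a five-membered ring of N9, N2, N7, C8 and C3, with no formal charge on any atom. Two bonds are new on this side. N9-C3 forms between the aryl-bearing nitrogen and the methyl-bearing carbon, and N7-C8 forms between the terminal nitrogen and the bromine-bearing carbon. No bond is gone from the drawing: N2-N7, a double bond in the azide, and C3-C8, the triple bond of the alkyne, both stand in the new ring as ring bonds. Each reaction energy is taken between the separate, relaxed molecules of the two sides; the comparison is of electronic energies in the gas phase; both levels are run on one set of geometries, from B3LYP-D3(BJ)/def2-SVP. This step's reaction energy is -69.8 kcal/mol at M06-2X/def2-TZVP and -74.7 kcal/mol at ωB97M-V/def2-TZVP, a shift of -4.9 kcal/mol. In this class, with 427 steps counted, the shift has a median of -3.5 kcal/mol, eight of ten from -4.5 kcal/mol to -3.1 kcal/mol; among those counted, this step lies under that span. On a further step of the class, the estimate of the reaction energy at ωB97M-V/def2-TZVP is the value at M06-2X/def2-TZVP less 3.5 kcal/mol, allowing 1.0 kcal/mol, that span's farthest reach from its median; that margin is on the change of level alone. This step by the rule: -69.8 kcal/mol less 3.5 kcal/mol comes to -73.3 kcal/mol, against -74.7 kcal/mol at ωB97M-V/def2-TZVP; 1.4 kcal/mol apart, outside the margin.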